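`C1CC([C@@H:3]2[CH:6]=[N:8][CH2:9]2)C1>>C1CC(/[CH:3]=[CH:6]/[N:8]=[CH2:9])C1`

`CC(C)[C@H:3]1[CH:6]=[N:8][CH2:9]1>>CC(C)/[CH:3]=[CH:6]/[N:8]=[CH2:9]`

One class holds both reactions shown: taken from left to right as drawn, either one is a four-electron ring opening of a 1-azetine.

The single change between the two structures is the group on C3: a cyclobutyl group in the cyclobutyl member, an isopropyl group in the isopropyl member. On the left-hand side of each reaction stands a four-membered ring of C3, C6, N8 and C9, with its double bond between C6 and N8. On the right-hand side stands an open chain with the atoms in the row C3, C6, N8, C9, and C9 is a methylene end. The bond C3-C9 is gone from the right-hand side. C3-C6 and N8-C9, single bonds in the ring, are double bonds in the chain, and C6-N8 is a single bond there. In both members the changed group sits directly on C3, an atom whose bonds change: on a ring carbon at the left, and on the carbon at the far end of the chain from C9 at the right.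

Two reaction energies within 1.0 kcal/mol of each other are too close to call; otherwise the more negative one is named as the lower; either member's reaction energy is a difference between the reactant and the product, each at its lowest located minimum: right-hand side less left-hand side; structures are not part of the comparison: reactants and products are those optimised at B3LYP-D3(BJ)/def2-SVP for both levels; the four reaction energies are electronic energies, computed for the gas phase.

At B3LYP/def2-SVP, -11.6 kcal/mol is computed as the reaction energy of the cyclobutyl member, -10.4 kcal/mol as that of the isopropyl member: a difference of 1.2 kcal/mol, and the cyclobutyl member lies lower.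

The reaction energies at B3LYP-D3(BJ)/def2-SVP are -10.0 kcal/mol (the cyclobutyl member) and -9.3 kcal/mol (the isopropyl member), 0.7 kcal/mol from each other: no lower member is named.

Run the isopropyl member's reaction forwards and the cyclobutyl member's backwards, on paper: the energy of that exchange is the isopropyl member's reaction energy less the cyclobutyl member's.

The step from B3LYP/def2-SVP to B3LYP-D3(BJ)/def2-SVP changes the reaction energy of the cyclobutyl member by +1.6 kcal/mol and that of the isopropyl member by +1.1 kcal/mol; the difference reads +1.2 kcal/mol at B3LYP/def2-SVP and +0.7 kcal/mol at B3LYP-D3(BJ)/def2-SVP and so changes by 0.5 kcal/mol.

For 399 pairs from 336 reactions of the class, signs aside, the median is 1.0 kcal/mol for a reaction energy's shift and 0.3 kcal/mol for a difference's change, and 0.7 kcal/mol bounds the change in eight pairs out of ten; a lower member is named at B3LYP/def2-SVP in 312 pairs; at B3LYP-D3(BJ)/def2-SVP that member stays lower in 297, gives way in 1, and the call is too close in 14; that count includes this pair.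

For one more pair from the class, the difference at B3LYP-D3(BJ)/def2-SVP can be put equal to the one at B3LYP/def2-SVP, a rule that is off by 0.7 kcal/mol or less eight times out of ten; the lower member stays the lower in 297 of 312 pairs that can be ranked; the 0.3 kcal/mol of a difference compares with 1.0 kcal/mol for a reaction energy on its own: at least double; what is measured is the change of level, not the error of either level.

This pair's own difference changes by 0.5 kcal/mol between the two settings, within the rule's 0.7 kcal/mol; the ranking that can be given at B3LYP/def2-SVP, with the cyclobutyl member lower, is too close to call at B3LYP-D3(BJ)/def2-SVP.

How often such an estimate holds was counted on some computed cases of the class; for further cases it may hold less often.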